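Every bond survives this step, and the connectivity and both stereocentres stand unchanged at the two ends. The molecule is `[C@@H:2]1([C:6](=[O:1])[N:5]([CH2:4][C@H](C)N)[CH3:3])N(C=Nc2cc(c(cc21)-c1cc(ccc1)O)Cl)c1cc(C)cc(c1)C`. The moving part is C6-N5, the link between the carbonyl carbon C6 and the nitrogen N5. C6 also carries O1 and the ring carbon C2, while N5 carries the methyl carbon C3 and the methylene carbon C4, whose chain ends in a primary amine. The step is a turn about the carbon-nitrogen bond of a tertiary amide. The side of O1 is held by C3 at the outset and by C4 at the finish. OrbMol v2 (a neural network potential) gave structures and energies.

The forecaster was given the kind of step, the drawing and a short note on the start, and no number. It took C6-N5 for an ordinary amide link whose nitrogen lone pair fed the carbonyl, and it set the scale of the barrier by the loss of that overlap on turning. In the gas phase, it reasoned, nothing around the molecule steadied the polar form at the start, which trimmed that scale. It then judged that C4 sat against the crowded ring carbon C2, that the start was already strained and a little twisted, and that turning would release this and trim the barrier further, with the electron-withdrawing ring nitrogen on C2 pushing back only slightly. The pendant amine might lose a hydrogen bond on leaving the start, it thought, yet the pyramidalizing N5 at the saddle offered its exposed lone pair to that same amine, and the two effects offset each other. It settled on a barrier somewhat under the simple amide scale and a clearly stretched C6-N5 at the saddle, as the double-bond character went.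

The calculation then took over. Barriers start from the starting form, as gas-phase electronic energy. The search ended at a saddle point 17.1 kcal/mol above the start. The barrier belongs to a single initial conformer. The guess for the barrier, 16.0 kcal/mol, ended up 1.1 kcal/mol too low. The end minus the start comes to -0.5 kcal/mol, and the two count as level. OrbMol v2 imitates ωB97M-V in def2-TZVPD.

The geometry comes next, beginning with the axis. C6-N5 reads 1.42 Å at the top, against 1.35 Å at the outset and 1.35 Å at the finish. For the axis at the transition state the guess was 1.45 Å, 0.03 Å too long. The bonds around C6 also respond to the turn. At the top C6-O1 reads 1.20 Å; it is 1.22 Å at the outset and 1.22 Å at the finish. C6-C2 measures 1.53 Å at the top, against 1.55 Å at the outset and 1.54 Å at the finish. The nitrogen comes after them. At the outset the angle sum at N5 is 360°, at the top about 340°, at the finish 360°. Only one of the two paths over the top was calculated. Two torsions then follow the turn itself. At the top the torsion O1-C6-N5-C3 comes to 71°; it is about 0° at the outset and about 180° at the finish. The torsion angle O1-C6-N5-C4 moves from about -170° through -64° at the top to about 5°. At the top C3 and C4 straddle the carbonyl plane and lean toward O1.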